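`C[C:8]#[N+:2][S-:5].C[C:7](c1cccnc1)=[CH2:3]>>C[C:8]1=[N:2][S:5][C@:7](C)(c2cccnc2)[CH2:3]1`

`[CH:8]#[N+:2][S-:5].C[C:7](c1cccnc1)=[CH2:3]>>C[C@:7]1(c2cccnc2)[S:5][N:2]=[CH:8][CH2:3]1`

The two reactions drawn here belong to one class: read from left to right, each is a 1,3-dipolar cycloaddition of a nitrile sulfide to an alkene.

The alkene stays the same in both reactions: its C7 carries a methyl group and a pyridine ring, and its other end, C3, is a plain methylene. The other partner is built the same way in both as well: a chain of C8, N2 and S5, drawn with a triple bond between C8 and N2, a positive charge on N2 and a negative charge on S5. The one change sits on C8: the methyl member has a methyl group there, the hydrogen member a hydrogen. That group stands directly on a reacting atom, one that gains a bond. In both reactions the new bonds are C8-C3 and S5-C7: the carbon end of the chain joins the methylene end of the alkene, and the sulfur end joins the substituted carbon. C3-C7 drops to a single bond, and C8-N2 is drawn double in the products. No bond is drawn as broken outright. Each product is a neutral five-membered ring with sulfur and nitrogen bonded to each other, and the pyridine ring and the methyl group stay on C7.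

Every barrier below is an electronic energy at B3LYP-D3(BJ)/def2-SVP; the zero of both barriers is the separated molecules; two barriers that lie 1.0 kcal/mol or less apart count as too close to call; one set of geometries, from the gas phase, serves both media. In the gas phase, the methyl member has a barrier of 3.7 kcal/mol and the hydrogen member one of 2.9 kcal/mol, a gap of 0.8 kcal/mol: too close to call. In a conductor-like polarizable continuum model of acetonitrile one finds a barrier of 6.3 kcal/mol for the methyl member and of 4.6 kcal/mol for the hydrogen member: the hydrogen member has the lower one, by 1.7 kcal/mol. Going from the gas phase to the conductor-like model of acetonitrile, the barrier of the methyl member moves by +2.6 kcal/mol, that of the hydrogen member by +1.7 kcal/mol; taken as the hydrogen member's barrier less the methyl member's, the gap is -0.8 kcal/mol in the gas phase and -1.7 kcal/mol in the conductor-like model of acetonitrile, a move of 0.9 kcal/mol. With 522 pairs of 364 reactions of this class counted, barriers move by 2.9 kcal/mol in the median, gaps by 0.6 kcal/mol, each taken without its sign; in eight of ten pairs the gap moves by 1.2 kcal/mol at most; among the 284 pairs with a called gap in the gas phase the order is the same in the conductor-like model of acetonitrile for 235, the other way round for 1 and too close to call for 48; this pair is one of those counted. Should a further pair of this class come up, take the gap in the gas phase as the estimate of the gap in the conductor-like model of acetonitrile, usually to within 1.2 kcal/mol; the barriers themselves move at least twice as far: 2.9 kcal/mol in the median against 0.6 kcal/mol; these numbers are on the change of medium alone, not on how true the continuum model is. This pair's gap moves by 0.9 kcal/mol, within the 1.2 kcal/mol that eight of ten keep; in the gas phase the two are too close to call; in the conductor-like model of acetonitrile the hydrogen member has the lower barrier.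

How often such an estimate holds was counted on some computed cases of the class; for further cases it may hold less often.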